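Let us start with what you can read off the drawing. The first partner is `C=C1[N-:2][N@@+:6]1(C)N`, the second is `[H][H]`, and the product is `C=C([NH2:2])[N:6](C)N`. Look at the ring of the first partner: it has three members, one carbon and two nitrogens. The carbon carries a methylene group through a double bond that points out of the ring. N2 is a ring nitrogen with a formal negative charge and with nothing attached beyond its two ring neighbours. N6 is its neighbour, with a formal positive charge, and it bears a methyl group and an amino group besides its two ring bonds. The other partner is simply dihydrogen, Ha joined to Hb.

What has to happen? Compare the two sides of the reaction, `C=C1[N-:2][N@@+:6]1(C)N.[H][H]>>C=C([NH2:2])[N:6](C)N`. In the product N2 is an amino nitrogen that holds both hydrogens, and it is no longer tied to N6. Four bonds are involved. N2-Ha forms and N2-Hb forms. N6-N2 breaks, which opens the ring, and Ha-Hb breaks. Both formal charges are gone in the product, and the carbon keeps its methylene group and both nitrogens.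

That leaves you with questions the drawing cannot settle. Where along the path does the transition state lie? How high is it? And does the ring bond go along with the second of the new bonds to hydrogen, or does one of them run in front?

Two conventions, and then we walk. On the language of bonding: by bond order is meant the Wiberg bond order in the IAO basis, by charge the IAO charge. On the energies: barriers are counted from the complex of the two partners; unless something else is named they are given in electronic energy, in the gas phase, at B3LYP-D3(BJ)/def2-SVP.

Now take a station on the reactant side of the path. What do you look at there? Look at how close each hydrogen stands to N2, at the length of the ring bond, and at the bond within dihydrogen. In the calculation, at 23% of the stretch of the path in which the bonds change the electronic energy at B3LYP-D3(BJ)/def2-SVP in the gas phase is 14.7 kcal/mol above the complex of the two partners, with N2-Ha at 1.79 Å (bond order 0.08), N2-Hb at 2.25 Å (0.05), N6-N2 at 1.80 Å (0.64), Ha-Hb at 0.76 Å (0.91).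

Where do you look next? Keep your eye on the same four bonds and move on to the top of the profile. As for its place, the transition state comes at 60% of the stretch of the path in which the bonds change. The structure there deserves a careful look, bond by bond: at 60% of the stretch of the path in which the bonds change the electronic energy at B3LYP-D3(BJ)/def2-SVP in the gas phase is 25.1 kcal/mol above the complex of the two partners, with N2-Ha at 1.32 Å (bond order 0.39), N2-Hb at 1.75 Å (0.29), N6-N2 at 1.97 Å (0.36), Ha-Hb at 0.86 Å (0.55).

Set those four bond orders beside the ones you saw at the previous station and read the changes for yourself.

How is this saddle point to be placed between the two ends? Judged by how far the bond changes have come, the transition state is central.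

Does the path break into separate episodes? The path has a single stage.

Now the height. The path you have just walked has a barrier in electronic energy above the complex of the two partners at B3LYP-D3(BJ)/def2-SVP in the gas phase that comes to 25.1 kcal/mol. On the same geometries, a second treatment of the energy yields a barrier in electronic energy above the complex of the two partners at ωB97M-V/def2-TZVP//B3LYP-D3(BJ)/def2-SVP in the gas phase that comes to 30.9 kcal/mol.

One question is still open, the one on the ring bond and the bond from N2 to the second hydrogen. Which of these two changes runs in front? The computed sequence is clear for this pair: along the path N2-Hb lags behind N6-N2.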